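Notes to self on the furan plus aldehyde cycloaddition. On seeing the structures, the forecaster thought of the furan ring as a four-carbon unit that should close onto the carbonyl group of the aldehyde in one go.

Bookkeeping before the reasoning: partner A is `CS[c:1]1[cH:9][cH:4][cH:7]o1`, which bears C1, C4, C7 and C9, and partner B is `[O:2]=[CH:5]c1cccs1`, which bears O2 and C5. The whole step, with labels, is `CS[c:1]1o[cH:7][cH:4][cH:9]1.c1csc([CH:5]=[O:2])c1>>CS[C@:1]12O[C@H:7]([CH:4]=[CH:9]1)[O:2][C@@H:5]2c1cccs1`. As drawn, C1-C5 forms and C7-O2 forms. C1 carries the methylthio group, C7 carries only a hydrogen, and C5 carries the thienyl ring. The ring oxygen of the furan stays bonded to C1 and C7, so in the product it bridges the new ring.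

Now the forecast. The forecaster reasoned that the sulfur lone pair of the methylthio group should push electron density toward C1, and so mistook C1 for the nucleophilic end of the furan, which with this donor is the far terminus, C7. It reasoned that the carbonyl carbon should be the end of the aldehyde that accepts electrons. The carbon-carbon contact was therefore expected to be the tighter one at the saddle point, and the carbon-oxygen contact was expected to stay much more open. The forecaster argued that the oxygen lone pairs would engage the unsubstituted furan terminus only toward the end of the event.

On the height of the barrier, the forecaster thought that a furan should be a reluctant partner, that an aldehyde without acid help should be a weak one, and that the bridged acetal product should offer a small driving force. It reasoned that the sulfur group would bring the barrier down somewhat. The forecaster concluded that with so small a driving force the saddle point should lie in the middle of the path.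

On to the optimised saddle point, where the reacting atoms form a ring of six atoms in the endo arrangement, with a single imaginary frequency of 570i cm-1. For the carbon-carbon contact the geometry has a C1-C5 distance of 1.96 Å at the transition state. The forecast of 2.05 Å for C1-C5 is 0.09 Å longer than the calculated value and counts as a hit. For the carbon-oxygen contact the same geometry has a C7-O2 distance of 1.87 Å. Checked against this distance, the forecast of 2.45 Å for C7-O2 is 0.58 Å longer than the calculated value. By distance, the guess that the carbon-carbon contact would be the tighter one does not hold.

How far along the path does this point lie? A definition I need for that: by bond order is meant the Wiberg bond order in the IAO basis, by charge the IAO charge, at B3LYP-D3(BJ)/def2-SVP. On that scale C1-C5 has made 58% of its change in bond order at the transition state, and C7-O2 has made 51% of its change in bond order. Over both bonds, the two forming bonds have made 55% of their change in bond order on average. As for the position, the blind forecast that the transition state would be central holds: the saddle point is central.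

Last, the energy. The convention for my later self: what follows is electronic energy at ωB97M-V/def2-TZVP on geometries from B3LYP-D3(BJ)/def2-SVP in the gas phase wherever nothing else is named, with each barrier counted from the separated molecules. The end points are separated by a reaction energy of 4.2 kcal/mol in electronic energy between the separate, relaxed molecules of the two sides at ωB97M-V/def2-TZVP//B3LYP-D3(BJ)/def2-SVP in the gas phase. At this level the step is uphill, so the guess of a small driving force does not hold. The climb to the saddle point comes out as a 25.3 kcal/mol barrier in electronic energy above the separated molecules at ωB97M-V/def2-TZVP//B3LYP-D3(BJ)/def2-SVP in the gas phase. Set beside that number, the blind forecast of 27.0 kcal/mol for the barrier in electronic energy above the separated molecules at ωB97M-V/def2-TZVP//B3LYP-D3(BJ)/def2-SVP in the gas phase lies 1.7 kcal/mol over the calculated value and counts as a hit.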